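In `C[CH:3](C)[NH:5][C:8](N)(N)[CH3:7]>>C[C:3](C)=[NH+:5][C-:8](N)N.[CH4:7]`, the bond C7-H3 forms, while C8-C7 and C3-H3 break. One new bond and two lost ones make up the step, and all three concern the same two departing atoms: H3 leaves C3, the methyl carbon C7 leaves C8, and the two end up joined as methane. In the reactant `C[CH:3](C)[NH:5][C:8]([CH3:7])(N)N`, C3 carries two methyl groups and is bonded to N5, and C8, also bonded to N5, carries two amino groups besides C7. The fragment left behind, `C[C:3](C)=[NH+:5][C-:8](N)N`, has a formal positive charge on N5 and a formal negative charge on C8, although the reactant drawn has no formal charges at all.

The saddle point and the minima on both sides were optimised at B3LYP-D3(BJ)/def2-SVP in gas phase. On those structures, B3LYP/def2-SVP and M06-2X/def2-TZVP are single points. How high does the saddle point stand? How far does that number differ from one level to the next? And what separates the two ends of the path at each level?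

Barriers are counted from the minimum at the reactant end of the path; unless something else is named they are given in electronic energy, in the gas phase, at B3LYP-D3(BJ)/def2-SVP. For the optimised structures themselves, the calculation yields a barrier in electronic energy above the minimum at the reactant end of the path at B3LYP-D3(BJ)/def2-SVP in the gas phase that comes to 69.3 kcal/mol. The first single point brings a barrier in electronic energy above the minimum at the reactant end of the path at B3LYP/def2-SVP//B3LYP-D3(BJ)/def2-SVP in the gas phase that comes to 69.4 kcal/mol. The second single point brings a barrier in electronic energy above the minimum at the reactant end of the path at M06-2X/def2-TZVP//B3LYP-D3(BJ)/def2-SVP in the gas phase that comes to 79.6 kcal/mol.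

Now the two ends of the path, with methane and the charged fragment on the product side. The optimised structures have a reaction energy in electronic energy between the minima at the two ends of the path at B3LYP-D3(BJ)/def2-SVP in the gas phase that comes to 44.2 kcal/mol. The first single point has a reaction energy in electronic energy between the minima at the two ends of the path at B3LYP/def2-SVP//B3LYP-D3(BJ)/def2-SVP in the gas phase that comes to 42.4 kcal/mol. The second has a reaction energy in electronic energy between the minima at the two ends of the path at M06-2X/def2-TZVP//B3LYP-D3(BJ)/def2-SVP in the gas phase that comes to 53.2 kcal/mol.

Two differences in the barrier remain to be stated, in the same order of levels. The first concerns the dispersion term alone. At B3LYP-D3(BJ)/def2-SVP, in electronic energy, the D3(BJ) dispersion term moves the barrier, counted from the minimum at the reactant end of the path, by 0.1 kcal/mol, which counts as about the same. The second concerns the other single point. Set against B3LYP-D3(BJ)/def2-SVP, M06-2X/def2-TZVP//B3LYP-D3(BJ)/def2-SVP raises the barrier, counted from the minimum at the reactant end of the path, by 10.3 kcal/mol, both in electronic energy in the gas phase.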